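Question: from the drawn structures alone, how high is the barrier of the ring expansion `C/[N:2]=[C:3](\O)[C:7]1(O)N[C:8]1=O>>C[n:2]1[c:3](O)[c:7](O)[nH][c:8]1=O`, and what does its transition state look like?

The forecaster could see the two structures, the list of bonds that change, and the method to be used; it could see no number of the calculation. The reactant `C/[N:2]=[C:3](\O)[C:7]1(O)N[C:8]1=O` holds a ring of three atoms made of C7, a nitrogen bearing hydrogen, and the carbonyl carbon C8. Outside that ring, C7 carries a hydroxyl group and C3, and C3 carries a hydroxyl group of its own and a double bond to N2, which bears a methyl group. The product `C[n:2]1[c:3](O)[c:7](O)[nH][c:8]1=O` is a single ring of five atoms: N2, C3, C7, the nitrogen bearing hydrogen, and C8. Between the two pictures C8-C7 breaks and N2-C8 forms. The reacting atoms N2, C3, C7 and C8 make up a ring of four atoms at the saddle point.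

The forecaster reasoned that the lone pair on N2 could reach C8 across the link through C3 and C7. It reasoned that a carbonyl carbon in a ring of three atoms should take up that lone pair readily. The product was expected to be much the more stable side, with the small ring gone and a conjugated ring of five atoms in its place. From this the forecaster concluded that the barrier should be low. It expected N2 to need only to come within bonding reach of C8, with C8-C7 expected to be only partly stretched at that point. The hydroxyl groups were thought to help with the charges that would develop on N2 and C7. The forecaster judged that the transition state should be central.

Now the calculation, geometry before energy. The saddle point shows lengths of 1.70 Å for C8-C7 and 1.82 Å for N2-C8 at the transition state. For the next numbers, bond orders are Wiberg bond orders in the IAO basis and charges are IAO charges, at B3LYP-D3(BJ)/def2-SVP on the data set's geometries. The calculation gives C8-C7 with a bond order of 0.54 at the transition state and N2-C8 with a bond order of 0.50. On how far each has changed: C8-C7 has made 39% of its change in bond order, and N2-C8 has made 43% of its change in bond order. For the pair, the two forming and breaking bonds have made 41% of their change in bond order on average. The other two bonds of the four-atom ring appear as N2-C3 with a bond order of 1.49 and C3-C7 with a bond order of 1.13. The charges come out as C8 with a charge of 0.48 e, N2 with a charge of -0.24 e and C7 with a charge of 0.10 e.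

For the energies a convention is needed: what follows is electronic energy at B3LYP-D3/TZVP in the gas phase wherever nothing else is named, with each barrier counted from the reactant as the data set optimised it on its own. The RGD1 data set gives the energies, at B3LYP-D3/TZVP; ours, on the set's geometries, are the bond orders and charges, at B3LYP-D3(BJ)/def2-SVP; the set assigned the saddle point to this reaction with a trained classifier, and it reports no path followed from it at a DFT level. The data set lists this step in the opposite direction: the side told here as the reactant is the one that it lists as the product, and the barrier told here is counted from the data set's own energies of the saddle point and of that side. The calculation gives a barrier in electronic energy at B3LYP-D3/TZVP in the gas phase (above the reactant as the data set optimised it on its own) that comes to 45.0 kcal/mol. For the two sides it gives a reaction energy of -35.1 kcal/mol in electronic energy at B3LYP-D3/TZVP in the gas phase (between the molecules of the two sides, each as the data set optimised it on its own). The way back has a reverse barrier of 80.2 kcal/mol in electronic energy at B3LYP-D3/TZVP in the gas phase (above the product as the data set optimised it on its own).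

The verdicts, item by item. On the breaking bond: the blind forecast of 1.90 Å for C8-C7 at the transition state came out 0.20 Å too long. On the forming bond: the forecast of 2.00 Å for N2-C8 came out 0.18 Å too long. On the look of the saddle point: the blind forecast that the transition state would be central holds: the transition state is central. On the height: the blind forecast of 20.0 kcal/mol for the barrier in electronic energy at B3LYP-D3/TZVP in the gas phase (above the reactant as the data set optimised it on its own) came out 25.0 kcal/mol too low.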